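`Br[C:5]#[N+:7][O-:8].C[C:4](C)=[CH:2]Cl>>C[C:4]1(C)[O:8][N:7]=[C:5](Br)[C@H:2]1Cl`

`Br[C:5]#[N+:7][O-:8].C[C:4](C)=[CH:2]C=O>>C[C:4]1(C)[O:8][N:7]=[C:5](Br)[C@H:2]1C=O`

Each of the two reactions drawn here, read from left to right, is a 1,3-dipolar cycloaddition of a nitrile oxide to an alkene.

The single change between the two structures is the group on C2 of the alkene: a chlorine atom in the chloro member, a formyl group in the formyl member. Apart from that group, the alkene is the same in both, with two methyl groups on C4 and one hydrogen on C2. The nitrile oxide is also the same, bromonitrile oxide, a chain of C5, N7 and O8 with bromine on C5, a formal positive charge on N7 and a formal negative charge on O8. In each reaction two bonds form, C5-C2 and O8-C4. No bond breaks outright: C2-C4 drops to a single bond, and C5-N7, a triple bond as drawn, drops to a double bond. The changed group therefore stands directly on an atom that gains a bond. Each product is a five-membered ring of C2, C4, O8, N7 and C5, a 4,5-dihydroisoxazole, which keeps bromine on C5, the two methyl groups on C4, and the chlorine atom or formyl group on C2.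

Each structure is the one optimised at B3LYP-D3(BJ)/def2-SVP, whatever the level of its energy; the two barriers have the same kind of zero: the separated molecules; the barriers are given in electronic energy, in the gas phase; no lower barrier is named where the two lie within 1.0 kcal/mol.

At B3LYP-D3(BJ)/def2-SVP one finds a barrier of 7.0 kcal/mol for the chloro member and of 5.5 kcal/mol for the formyl member: the formyl member has the lower barrier, by 1.5 kcal/mol.

For the chloro member the barrier at B3LYP-D3(BJ)/def2-TZVP is 9.2 kcal/mol, for the formyl member it is 7.5 kcal/mol; the formyl member's is the lower by 1.7 kcal/mol.

Between B3LYP-D3(BJ)/def2-SVP and B3LYP-D3(BJ)/def2-TZVP the two barriers move by +2.2 kcal/mol (the chloro member) and +2.0 kcal/mol (the formyl member); the formyl member's barrier less the chloro member's makes a gap of -1.5 kcal/mol before the change and of -1.7 kcal/mol after, a move of 0.2 kcal/mol.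

Over 781 counted pairs, made of 884 reactions of this class, 2.8 kcal/mol is the median size of a barrier's move and 0.3 kcal/mol that of a gap's; eight of ten gaps move by 0.7 kcal/mol or less; the order that is called at B3LYP-D3(BJ)/def2-SVP, in 445 pairs, stands at B3LYP-D3(BJ)/def2-TZVP in 378, is turned round in none and is too close to call in 67; this pair is among those counted.

Where a further pair of the class comes in, the gap at B3LYP-D3(BJ)/def2-SVP stands for the gap at B3LYP-D3(BJ)/def2-TZVP, give or take 0.7 kcal/mol in eight cases of ten; the barriers themselves move at least twice as far: 2.8 kcal/mol in the median against 0.3 kcal/mol; the 0.7 kcal/mol comes from the spread of the gaps' moves and says nothing of the error of either level.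

Here the gap moves by 0.2 kcal/mol, which is within the allowance of 0.7 kcal/mol; the order of the two holds, with the formyl member the lower at B3LYP-D3(BJ)/def2-SVP as at B3LYP-D3(BJ)/def2-TZVP.

How often such an estimate holds was counted on some computed cases of the class; for further cases it may hold less often.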